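Two new bonds have to be made between the diene `Cl[C:4]1=[CH:6]C[CH:7]=[CH:8]1` and the thione `CC[C:9](C)=[S:5]`: one from C9 and one from S5, each to an end of the diene, C6 or C7. No bond has to break outright. The chlorine stands on C4, an inner carbon of the diene and the neighbour of C6; the other inner carbon, C8, carries hydrogen and is the neighbour of C7. C9 carries an ethyl and a methyl group.

Drawn as `Cl[C:4]1=[CH:6]C[CH:7]=[CH:8]1.CC[C:9](C)=[S:5]>>CC[C@:9]1(C)[C@@H:6]2C[C@@H:7]([CH:8]=[C:4]2Cl)[S:5]1`, the reaction forms C6-C9 and C7-S5. The exo sulfur opposite inner substituent path and the endo sulfur opposite inner substituent path make this pair of bonds and end in `CC[C@@:9]1(C)[S:5][C@@H:7]2[CH:8]=[C:4](Cl)[C@H:6]1C2` and `CC[C@@:9]1(C)[S:5][C@H:7]2[CH:8]=[C:4](Cl)[C@@H:6]1C2`. The exo sulfur near inner substituent path and the endo sulfur near inner substituent path make the other pair, C7-C9 and C6-S5, and end in `CC[C@:9]1(C)[S:5][C@@H:6]2C[C@H:7]1[CH:8]=[C:4]2Cl` and `CC[C@:9]1(C)[S:5][C@H:6]2C[C@@H:7]1[CH:8]=[C:4]2Cl`. Whichever pair forms, C4-C6 drops to a single bond, C7-C8 drops to a single bond, C9-S5 drops to a single bond and C4-C8 rises to a double bond. Within each pair the paths carry the names endo and exo, with the ethyl group as reference, and their products differ in configuration.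

Four paths thus start from the same two molecules. How high is the barrier on each? Does the atom pairing separate them, or the endo and exo names? How far have the new bonds come at each transition state, and do the two keep pace?

In all four transition states the reacting atoms form a ring of six atoms. Two measures serve from here on: by bond order is meant the Wiberg bond order in the IAO basis, by charge the IAO charge, at B3LYP-D3(BJ)/def2-SVP. Start with the pair that places sulfur on C7. The two forming bonds have made 36% of their change in bond order on average at the transition state of the exo sulfur opposite inner substituent path, and the two forming bonds have made 36% of their change in bond order on average at the transition state of the endo sulfur opposite inner substituent path. Now the pair that places sulfur on C6. The two forming bonds have made 36% of their change in bond order on average at the transition state of the exo sulfur near inner substituent path, and the two forming bonds have made 36% of their change in bond order on average at the transition state of the endo sulfur near inner substituent path. C7-C9 and C6-S5 are about equally far along at the transition state of the exo sulfur near inner substituent path; at the transition state of the endo sulfur near inner substituent path, C7-C9 and C6-S5 are about equally far along. Where on the path do these saddle points stand? The transition state is early in all four paths.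

For the energies, unless the sentence names something else, read every energy as electronic energy at ωB97M-V/def2-TZVP on geometries from B3LYP-D3(BJ)/def2-SVP in the gas phase and every barrier as measured from the separated molecules. In rising order of the barrier in electronic energy above the separated molecules at ωB97M-V/def2-TZVP//B3LYP-D3(BJ)/def2-SVP in the gas phase: the endo sulfur opposite inner substituent path, 9.1 kcal/mol, and the exo sulfur opposite inner substituent path, 9.2 kcal/mol, and the endo sulfur near inner substituent path, 10.0 kcal/mol, and the exo sulfur near inner substituent path, 10.1 kcal/mol, about the same. The series spans a range of 1.0 kcal/mol between the lowest and the highest value of the barrier in electronic energy above the separated molecules at ωB97M-V/def2-TZVP//B3LYP-D3(BJ)/def2-SVP in the gas phase in the series. For the two paths that make C6-C9 and C7-S5, the barrier in electronic energy above the separated molecules at ωB97M-V/def2-TZVP//B3LYP-D3(BJ)/def2-SVP in the gas phase of the endo sulfur opposite inner substituent path and that of the exo sulfur opposite inner substituent path lie 0.1 kcal/mol apart, which counts as about the same. Of these two, the endo sulfur opposite inner substituent path and the exo sulfur opposite inner substituent path lie too close to name a winner. Between the two endo paths, the barrier in electronic energy above the separated molecules at ωB97M-V/def2-TZVP//B3LYP-D3(BJ)/def2-SVP in the gas phase of the endo sulfur opposite inner substituent path and that of the endo sulfur near inner substituent path lie 0.9 kcal/mol apart, which counts as about the same. And the reaction energies of the four products? In rising order of the reaction energy in electronic energy between the separate, relaxed molecules of the two sides at ωB97M-V/def2-TZVP//B3LYP-D3(BJ)/def2-SVP in the gas phase: the endo sulfur opposite inner substituent path, -29.1 kcal/mol, and the exo sulfur opposite inner substituent path, -29.1 kcal/mol, and the endo sulfur near inner substituent path, -29.0 kcal/mol, and the exo sulfur near inner substituent path, -28.8 kcal/mol, about the same.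

What sets the transition states apart? Sulfur is one place to look. In rising order of the charge on S5 at the transition state: the endo sulfur opposite inner substituent path, -0.14 e, and the exo sulfur opposite inner substituent path, -0.14 e, about the same; the endo sulfur near inner substituent path, -0.11 e, and the exo sulfur near inner substituent path, -0.11 e, about the same. The carbon atoms of the forming ring come next. The calculation has C6 with a charge of -0.14 e at the transition state of the exo sulfur opposite inner substituent path, with C7 with a charge of -0.08 e and C9 with a charge of -0.05 e. Beside these stands C7 with a charge of -0.12 e at the transition state of the exo sulfur near inner substituent path, with C6 with a charge of -0.11 e and C9 with a charge of -0.06 e. How evenly do the two new bonds grow on each path? In rising order of the synchronicity at the transition state: the endo sulfur opposite inner substituent path, 0.91, and the exo sulfur opposite inner substituent path, 0.91, about the same; the exo sulfur near inner substituent path, 0.97, and the endo sulfur near inner substituent path, 0.98, about the same.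

A second set of barriers remains to be set beside the first. The optimised structures come with a barrier of 2.8 kcal/mol in electronic energy above the separated molecules at B3LYP-D3(BJ)/def2-SVP in the gas phase on the exo sulfur opposite inner substituent path. Beside it stands a barrier of 4.3 kcal/mol in electronic energy above the separated molecules at B3LYP-D3(BJ)/def2-SVP in the gas phase on the exo sulfur near inner substituent path. Next comes a barrier of 2.7 kcal/mol in electronic energy above the separated molecules at B3LYP-D3(BJ)/def2-SVP in the gas phase on the endo sulfur opposite inner substituent path. The set ends with a barrier of 4.3 kcal/mol in electronic energy above the separated molecules at B3LYP-D3(BJ)/def2-SVP in the gas phase on the endo sulfur near inner substituent path.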